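`CC(C)(C)[N:3]=[N+:5]=[N-:1].C1[CH:4]=[CH:2]1`

Two bonds have to be made here: N3-C4 forms and N1-C2 forms. Nothing on the list breaks outright. I start from the structures.

The azide is `CC(C)(C)[N:3]=[N+:5]=[N-:1]`. N3 carries the tert-butyl group. N5 is the central nitrogen with the formal positive charge. N1 is the terminal nitrogen with the formal negative charge. The other partner is cyclopropene, `C1[CH:4]=[CH:2]1`. C4 and C2 are its two doubly bonded carbons, and a methylene carbon bridges them.

The product is `CC(C)(C)[N:3]1[N:5]=[N:1][C@@H:2]2C[C@H:4]12`. I trace the new ring: N3, N5, N1, C2, C4, and back to N3. That is a five-membered ring. It shares the C4-C2 edge with the three-membered ring, which stays intact. As drawn, C4-C2 drops to a single bond. As drawn, N3-N5 drops to a single bond as well. In the product the remaining double bond stands between N5 and N1.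

At the saddle point the reacting atoms form a ring of five atoms. Both ends of the azide meet both alkene carbons in the same step.

My questions are these. Where do the atoms stand at the reactant end of the path? Where on the path does the transition state lie? How high is it? Which of the two new bonds has come further there? Do the bonds change in one go or in separate episodes? Where do things stand at the product end?

I need conventions for the numbers. For the energies, what follows is electronic energy at B3LYP-D3(BJ)/def2-SVP in the gas phase wherever nothing else is named, with each barrier counted from the complex of the two partners. For the bonds, the bond orders are of Wiberg's kind, in the IAO basis.

I begin at the reactant end and look at the two gaps between nitrogen and carbon. In the calculation, 2% into the stretch of the path in which the bonds change, the electronic energy at B3LYP-D3(BJ)/def2-SVP in the gas phase stands at 6.6 kcal/mol above the complex of the two partners; N3-C4 is 2.54 Å long (bond order 0.06), N1-C2 is 2.64 Å long (0.05).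

Now I look for the top. According to the computed path, the transition state lies at 34% of the stretch of the path in which the bonds change. On its character, judged by how far the bond changes have come, the transition state is early.

How high is that top? The climb comes out as a barrier of 13.6 kcal/mol in electronic energy above the complex of the two partners at B3LYP-D3(BJ)/def2-SVP in the gas phase. A second energy on the same geometry gives a barrier of 17.3 kcal/mol in electronic energy above the complex of the two partners at ωB97M-V/def2-TZVP//B3LYP-D3(BJ)/def2-SVP in the gas phase.

Which new bond has come further at the top? The bond orders say that N1-C2 and N3-C4 are about equally far along at the transition state.

Where does each bond reach its midpoint? By the computed bond orders, N3-C4 is half changed at 53% of the stretch of the path in which the bonds change, and N1-C2 is half changed at 51% of that stretch.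

One episode or several? Along the path the bonds change in one stage.

What remains is the product end. I look at the same two contacts again, and at the energy. Here 97% into the stretch of the path in which the bonds change, the electronic energy at B3LYP-D3(BJ)/def2-SVP in the gas phase stands at 36.0 kcal/mol below the complex of the two partners; N3-C4 is 1.59 Å long (bond order 0.93), N1-C2 is 1.50 Å long (1.00).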